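Take the two bridged molecules `N#C[C:4]1=[C:3](c2ccccc2F)[C@@H:8]2[CH:6]=[CH:1][C@H:9]1O2` and `N#C[C:4]1=[C:3](Oc2ccccc2)[C@H:8]2[CH:6]=[CH:1][C@@H:9]1O2` and read them as you would on the board. In both, a cyano group sits on C4 and the group that varies sits on C3: 2-fluorophenyl in one member, phenoxy in the other. C3 and C4 share a double bond, C3 is bonded to the bridgehead C8, and C4 is bonded to the bridgehead C9. An oxygen links C8 and C9, and the second bridge is the double bond between C1 and C6.

What happens to these atoms? The 2-fluorophenyl member shows you: `N#C[C:4]1=[C:3](c2ccccc2F)[C@H:8]2O[C@@H:9]1[CH:1]=[CH:6]2>>N#C[c:4]1[c:3](-c2ccccc2F)[cH:8]o[cH:9]1.[CH:6]#[CH:1]`. C8-C6 and C9-C1 break, acetylene leaves, and a furan stays behind carrying both groups. The phenoxy member does the same. So the varied group stands on no atom that loses a bond; it sits next to C8, which does.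

What would you expect from that? The forecaster reasoned that the lone pairs of the phenoxy oxygen would feed into the C3-C4 alkene and on into the forming furan, beside the cyano group. It expected the 2-fluorophenyl ring to be forced out of line with the alkene and to offer the transition state little extra stabilization. The forecaster concluded that the phenoxy member would have the lower barrier. The forecaster judged the size of that gap from the group's place one atom removed from the breaking bonds.

Energies are given in electronic energy at ωB97M-V/def2-TZVP//B3LYP-D3(BJ)/def2-SVP in the gas phase, unless something else is named, and a barrier is counted from the reactant at its lowest located minimum. On the order of the two members, the blind forecast that the phenoxy member would have the lower barrier does not hold: the barrier in electronic energy above the reactant at its lowest located minimum at ωB97M-V/def2-TZVP//B3LYP-D3(BJ)/def2-SVP in the gas phase for the 2-fluorophenyl member, 43.1 kcal/mol, is lower than that for the phenoxy member, 46.1 kcal/mol. The blind forecast of 1.5 kcal/mol for the gap by which the phenoxy member would lie below the other, both barriers taken in electronic energy above the reactant at its lowest located minimum at ωB97M-V/def2-TZVP//B3LYP-D3(BJ)/def2-SVP in the gas phase, came out 4.5 kcal/mol too large. Going from the 2-fluorophenyl group to the phenoxy group on C3, the barrier in electronic energy above the reactant at its lowest located minimum at ωB97M-V/def2-TZVP//B3LYP-D3(BJ)/def2-SVP in the gas phase of the phenoxy member lies 3.0 kcal/mol above that of the 2-fluorophenyl member.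

You have the two barriers, so now look inside the transition states. By bond order is meant the Wiberg bond order in the IAO basis, at B3LYP-D3(BJ)/def2-SVP. Ask about C8-C6, the breaking bond at the atom next to C3, and then about C9-C1. At the transition state of the 2-fluorophenyl member, C8-C6 and C9-C1 are about equally far along. And when you set the two members side by side? The two members are about the same in the mean share of their change in bond order that the two breaking bonds have made, the share of its change in bond order that C8-C6 has made, the share of its change in bond order that C9-C1 has made and the synchronicity, all at the transition state.

Where on the path does each saddle point stand? The transition state is late in both members.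

Where does the step end? The reaction energy in electronic energy between the separate, relaxed molecules of the two sides at ωB97M-V/def2-TZVP//B3LYP-D3(BJ)/def2-SVP in the gas phase for the 2-fluorophenyl member, 19.6 kcal/mol, is lower than that for the phenoxy member, 24.0 kcal/mol.

And what if you take the barriers at the level of the geometries themselves? The barrier in electronic energy above the reactant at its lowest located minimum at B3LYP-D3(BJ)/def2-SVP in the gas phase for the phenoxy member, 40.8 kcal/mol, is higher than that for the 2-fluorophenyl member, 39.1 kcal/mol.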